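A dimethylsilyl group and a furan ring both sit on the carbonyl carbon of the left-hand molecule in this drawing: `C[SiH:2](C)[C:9](c1ccco1)=[O:4]>>C[SiH:2](C)[O:4][C:9]c1ccco1`. The step drawn here, read from left to right, is a 1,2-shift of silicon from carbon to oxygen in an acylsilane. The molecule on the left is the acylsilane itself, a neutral compound with C9 bonded to three partners: Si2, O4 through a double bond, and a carbon of the furan ring. Besides C9, Si2 carries two methyl groups and one hydrogen. The furan is a five-membered ring of four carbons and one oxygen. Its carbon bearing the carbonyl group is the one right next to the ring oxygen. The molecule on the right is a neutral isomer, a carbene with a silyloxy group on the carbene carbon. Si2-O4 is the new bond. Si2-C9 is lost. C9-O4 drops to a single bond. C9 on the right has two neighbours, O4 and the furan carbon, and carries no hydrogen. O4 stands between Si2 and C9, bonded to each by a single bond. One set of geometries, optimised at B3LYP-D3(BJ)/def2-SVP, serves both levels; a reaction energy is the difference between the reactant and the product, each at its lowest located minimum; the comparison is of electronic energies in the gas phase. From B3LYP/def2-SVP to B3LYP-D3(BJ)/def2-SVP this step's reaction energy goes from 26.8 kcal/mol to 28.7 kcal/mol, a shift of +1.9 kcal/mol. For this class (105 counted steps), the shift has a median of +1.8 kcal/mol, eight of ten from +0.9 kcal/mol to +2.8 kcal/mol; this step, one of those counted, lies inside that span. On a further step of the class, the class's rule gives that step's reaction energy at B3LYP-D3(BJ)/def2-SVP as the one at B3LYP/def2-SVP plus 1.8 kcal/mol, with a margin of 1.0 kcal/mol, that span's farthest reach from its median; the margin tells how well the one level can stand in for the other in this class, not how accurate either is. Worked on this step, 26.8 kcal/mol plus 1.8 kcal/mol makes 28.6 kcal/mol; the calculation at B3LYP-D3(BJ)/def2-SVP has 28.7 kcal/mol, 0.1 kcal/mol away, inside the margin.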